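What is the barrier of this step, and how does its value depend on the kind of energy, the level and the medium?

In `O=[C:2]=[CH:4]F` a fluorine sits on C4, next to the carbonyl carbon C2; in `O=[C:6]=[CH:5]C(F)(F)F` a trifluoromethyl group sits on C5, next to the carbonyl carbon C6. The new bonds are C4-C6 and C2-C5. As drawn, from left to right, this step is a [2+2] cycloaddition of two ketenes to a cyclobutane-1,3-dione.

From the structures one would expect both substituents to make C2 and C6 more electrophilic, which should lower the cost of bonding to them. The forecaster reasoned that the same groups should make C4 and C5 less nucleophilic, so that this gain would be partly cancelled. It expected a moderate barrier somewhat below that of the unsubstituted parent case. The forecaster argued that such groups should raise the energy of a ketene, and that the driving force should exceed that of the parent. A clearly exothermic reaction was expected.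

The level is ωB97M-V/def2-TZVP//B3LYP-D3(BJ)/def2-SVP in the gas phase and the energies are given in electronic energy, unless something else is named; a barrier is counted from the separated molecules. For the step itself, the calculation arrives at a barrier in electronic energy above the separated molecules at ωB97M-V/def2-TZVP//B3LYP-D3(BJ)/def2-SVP in the gas phase that comes to 14.1 kcal/mol. On the height of the saddle point, the blind forecast of 27.0 kcal/mol for the barrier in electronic energy above the separated molecules at ωB97M-V/def2-TZVP//B3LYP-D3(BJ)/def2-SVP in the gas phase lies 12.9 kcal/mol over the calculated value. For the two sides of the reaction, the computed result is a reaction energy of -31.9 kcal/mol in electronic energy between the separate, relaxed molecules of the two sides at ωB97M-V/def2-TZVP//B3LYP-D3(BJ)/def2-SVP in the gas phase. The blind forecast of -29.0 kcal/mol for the reaction energy in electronic energy between the separate, relaxed molecules of the two sides at ωB97M-V/def2-TZVP//B3LYP-D3(BJ)/def2-SVP in the gas phase lies 2.9 kcal/mol over the calculated value.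

Now the kinds of energy. The first correction is the zero-point energy, which yields a barrier in electronic energy with zero-point energy above the separated molecules at ωB97M-V/def2-TZVP//B3LYP-D3(BJ)/def2-SVP in the gas phase that comes to 15.3 kcal/mol. Enthalpy brings a barrier in enthalpy above the separated molecules at ωB97M-V/def2-TZVP//B3LYP-D3(BJ)/def2-SVP in the gas phase that comes to 14.7 kcal/mol. Free energy gives a barrier in free energy (harmonic, 1 atm) above the separated molecules at ωB97M-V/def2-TZVP//B3LYP-D3(BJ)/def2-SVP in the gas phase that comes to 27.2 kcal/mol.

The treatment of low modes after Grimme places the entropy of each vibration between that of a harmonic oscillator and that of a free rotor, closer to the rotor the softer the vibration, and leaves zero-point energy and enthalpy harmonic. With it one arrives at a barrier in free energy (low modes after Grimme, 1 atm) above the separated molecules at ωB97M-V/def2-TZVP//B3LYP-D3(BJ)/def2-SVP in the gas phase that comes to 27.9 kcal/mol. The standard state comes next: the harmonic treatment ends at a barrier in free energy (harmonic, 1 M) above the separated molecules at ωB97M-V/def2-TZVP//B3LYP-D3(BJ)/def2-SVP in the gas phase that comes to 25.3 kcal/mol. With the low modes after Grimme, the same change ends at a barrier in free energy (low modes after Grimme, 1 M) above the separated molecules at ωB97M-V/def2-TZVP//B3LYP-D3(BJ)/def2-SVP in the gas phase that comes to 26.0 kcal/mol.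

Turning to the level of theory, with the saddle point and the minima on both sides kept as optimised at B3LYP-D3(BJ)/def2-SVP, the barrier in electronic energy above the separated molecules in the gas phase comes to 9.9 kcal/mol at B3LYP-D3(BJ)/def2-SVP, 12.3 kcal/mol at M06-2X/6-31G(d), 7.9 kcal/mol at PBE0-D3(BJ)/def2-SVP and 14.1 kcal/mol at ωB97M-V/def2-TZVP. Set against the level of the geometries, in electronic energy in the gas phase, the change from B3LYP-D3(BJ)/def2-SVP to M06-2X/6-31G(d)//B3LYP-D3(BJ)/def2-SVP raises the barrier, counted from the separated molecules, by 2.4 kcal/mol. In electronic energy in the gas phase, the change from B3LYP-D3(BJ)/def2-SVP to PBE0-D3(BJ)/def2-SVP//B3LYP-D3(BJ)/def2-SVP lowers the barrier, counted from the separated molecules, by 2.0 kcal/mol.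

Last comes the solvent. Going from the gas phase to a conductor-like polarizable continuum model of acetonitrile at B3LYP-D3(BJ)/def2-SVP, in electronic energy, lowers the barrier, counted from the separated molecules, by 6.4 kcal/mol, and going from the gas phase to the SMD (solvation model based on density) continuum model of acetonitrile at B3LYP-D3(BJ)/def2-SVP, in electronic energy, lowers the barrier, counted from the separated molecules, by 7.6 kcal/mol. Going from the gas phase to a conductor-like polarizable continuum model of toluene at B3LYP-D3(BJ)/def2-SVP, in electronic energy, lowers the barrier, counted from the separated molecules, by 3.3 kcal/mol, and going from the gas phase to the SMD (solvation model based on density) continuum model of toluene at B3LYP-D3(BJ)/def2-SVP, in electronic energy, lowers the barrier, counted from the separated molecules, by 3.4 kcal/mol.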